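In `CC(C)(C1CCC1)[CH:1]=[O+:8][BH3-:6]>>CC(C)(C1CCC1)[CH2:1][O:8][BH2:6]`, the bond H6-C1 forms and the bond B6-H6 breaks: the hydrogen H6 passes from boron to the carbonyl carbon, and C1-O8 drops to a single bond. The reactant is the Lewis adduct of borane and an aldehyde. Its oxygen O8 is joined to boron B6 by a single bond and to carbon C1 by a double bond. As drawn, O8 carries a formal positive charge and B6 a formal negative charge. B6 and C1 are each joined to O8 and have no bond to each other. B6 bears three hydrogens, H6 among them. C1, the formyl carbon, bears one hydrogen and stands on a saturated quaternary carbon. That quaternary carbon bears two methyl groups and a cyclobutyl group. The cyclobutyl group is a ring of four carbon atoms, attached through one ring carbon, with the other three as methylene groups. The product is an alkoxyborane with no formal charges, in which C1 now bears two hydrogens, the former H6 one of them, and B6 bears two. 33 reactions that we have computed ourselves make up a card (a summary in numbers, counted over reactions of one class) of this reaction's class: each is, as drawn, a hydride shift from boron to carbon in the Lewis adduct of a borane and a carbonyl compound; without exception they start from the adduct of an aldehyde whose formyl group stands on a saturated carbon or an aromatic ring, or a ketone, and borane or dimethylborane, and have their barrier counted from that adduct, not from the free reactants. At ωB97M-V/def2-TZVP//B3LYP-D3(BJ)/def2-SVP in the gas phase, all energies are electronic; a barrier counts from the minimum at the reactant end of the path. Half of the card's barriers lie under 13.2 kcal/mol, half over it; the middle eight tenths reach from 10.3 kcal/mol to 14.2 kcal/mol. For a member left out, the estimate by the others' median lies 1.3 kcal/mol from its calculated barrier on the mean; it comes within two kcal/mol for 82% of the members. The estimate for this reaction is 13.0 kcal/mol: the median of the members beside it. This reaction's calculated barrier is 14.2 kcal/mol. The range of eight in ten of the card's barriers has this one at its upper edge, within 0.1 kcal/mol of that end. The estimate stands 1.2 kcal/mol too low, which is about as large as the 1.3 kcal/mol that the card errs by on the mean. At the saddle point, H6-C1: between 1.92 Å and 2.11 Å in eight of ten of the card's reactions, 1.98 Å by the card's estimate, 2.09 Å in the calculation; B6-H6: between 1.24 Å and 1.26 Å in eight of ten of the card's reactions, 1.25 Å by the card's estimate, 1.24 Å in the calculation.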